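Notes to self on this one step. What the forecaster could see: the drawn structures and which bonds change. What it could not see: any number from the calculation.

The step as drawn: `[CH3:7][OH:1].COC/[N:3]=[CH:4]/c1ccccc1>>[CH2:7]=[O:1].COC[NH:3][CH2:4]c1ccccc1`. As drawn, from left to right, this step is an uncatalysed transfer of two hydrogens from an alcohol to an imine. Partner A is `[CH3:7][OH:1]`, which bears H1, O1, C7 and H7, and partner B is `COC/[N:3]=[CH:4]/c1ccccc1`, which bears N3 and C4.

Reading the drawing first. O1-H1 and H7-C7 break, and both sit on partner A. H1 lands on N3 and H7 lands on C4, so H1-N3 and H7-C4 form. C7-O1 rises to a double bond, and C4-N3 drops to a single bond. The phenyl ring sits on C4 and a methoxymethyl group sits on N3.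

Now the forecast. The forecaster reasoned that the phenyl ring would make C4 a reluctant acceptor of H7. It reasoned that partner A should be a poor hydride donor, since the developing carbonyl would gain no stabilisation from substituents. The forecaster argued that reorganising two strong sigma bonds at once should offer little charge relief. The forecaster inferred a figure for the barrier from these points. The forecaster expected H7-C7 to be stretched at the saddle point and H7-C4 to be longer still. It concluded that these lengths would place the transition state centrally between the two sides.

Turning to the calculation, the separate partners come first. Their frontier orbitals include the HOMO of partner A at -7.3 eV at B3LYP-D3(BJ)/def2-SVP and the LUMO of partner B at -1.4 eV at B3LYP-D3(BJ)/def2-SVP. The gap from the HOMO of partner B to the LUMO of partner A at B3LYP-D3(BJ)/def2-SVP, 8.1 eV, is larger than the gap from the HOMO of partner A to the LUMO of partner B at B3LYP-D3(BJ)/def2-SVP, 5.9 eV.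

Now the height of the climb. Unless something else is named, an energy here is an electronic energy at B3LYP-D3(BJ)/def2-TZVP on geometries from B3LYP-D3(BJ)/def2-SVP in the gas phase, and a barrier is counted from the separated molecules. With the saddle point and the minima on both sides kept as optimised at B3LYP-D3(BJ)/def2-SVP, the barrier in electronic energy above the separated molecules in the gas phase comes to 20.5 kcal/mol at B3LYP-D3(BJ)/def2-SVP, 29.0 kcal/mol at B3LYP/6-31G(d), 22.8 kcal/mol at B3LYP-D3(BJ)/6-31G(d), 19.6 kcal/mol at PBE0-D3(BJ)/def2-SVP and 25.6 kcal/mol at B3LYP-D3(BJ)/def2-TZVP. The blind forecast of 33.0 kcal/mol for the barrier in electronic energy above the separated molecules at B3LYP-D3(BJ)/def2-TZVP//B3LYP-D3(BJ)/def2-SVP in the gas phase came out 7.4 kcal/mol too high.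

For the overall change, the calculation has a reaction energy of 2.5 kcal/mol in electronic energy between the separate, relaxed molecules of the two sides at B3LYP-D3(BJ)/def2-TZVP//B3LYP-D3(BJ)/def2-SVP in the gas phase. A continuum medium is a separate question. Going from the gas phase to the SMD (solvation model based on density) continuum model of acetonitrile at B3LYP-D3(BJ)/def2-SVP, in electronic energy, raises the barrier, counted from the separated molecules, by 1.1 kcal/mol. Going from the gas phase to the SMD (solvation model based on density) continuum model of toluene at B3LYP-D3(BJ)/def2-SVP, in electronic energy, moves the barrier, counted from the separated molecules, by 0.4 kcal/mol, which counts as about the same.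

On to the saddle point itself, which has a single imaginary frequency of 913i cm-1. The path runs in one stage. In that mode, H7-C4 makes up 37% of the stretching of the four forming and breaking bonds in the imaginary mode, and O1-H1 makes up 29% of the stretching of the four forming and breaking bonds in the imaginary mode.

Start with H7, the atom in flight. On the side of C7, the optimised structures have H7-C7 at 1.11 Å at the reactant end of the path, then H7-C7 at 1.28 Å at the transition state. The forecast of 1.35 Å for H7-C7 came out 0.07 Å too long, which counts as a hit.

On the side of C4, the computed structures have H7-C4 at 1.11 Å at the product end of the path and H7-C4 at 1.53 Å at the transition state. The forecast of 1.45 Å for H7-C4 came out 0.08 Å too short, which counts as a hit.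

H1 is the other moving atom, and the optimised saddle point carries O1-H1 at 1.44 Å and H1-N3 at 1.11 Å.

Next question: how far has each bond come? Charges are IAO charges and bond orders are Wiberg bond orders in the IAO basis, at B3LYP-D3(BJ)/def2-SVP. The bond order of H1-N3 at the transition state, 0.66, is larger than that of H7-C4, 0.33, and the bond order of O1-H1 at the transition state, 0.23, is smaller than that of H7-C7, 0.59. The two bonds between heavy atoms appear as C7-O1 with a bond order of 1.34 at the transition state and C4-N3 with a bond order of 1.34. H1-N3 has covered 72% of the way to its product bond order, and H7-C4 has covered 35% of the way to its product bond order. The four forming and breaking bonds have made 55% of their change in bond order on average. The calculation assigns a synchronicity of 0.78 at the transition state. The blind forecast that the transition state would be central holds: this is a central transition state.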